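`C/[N+:7]([CH2-:5])=[CH:4]\[C:8](C)=O.c1cc([C:6]#[CH:9])ccn1`

What happens to these two molecules along the path, and how high is the barrier?

Let us take it from the bonds. The bonds to be made are C4-C9 and C5-C6, as the labelled reaction shows: `C/[N+:7]([CH2-:5])=[CH:4]\[C:8](C)=O.c1cc([C:6]#[CH:9])ccn1>>C[N:7]1[CH2:5][C:6](c2ccncc2)=[CH:9][C@@H:4]1[C:8](C)=O`. The step drawn here, read from left to right, is a 1,3-dipolar cycloaddition of an azomethine ylide to an alkyne. Every pair of atoms bonded on the left stays bonded on the right, so nothing has to be broken outright.

Read the left side atom by atom. The first molecule, `[CH2-:5]/[N+:7](C)=[CH:4]/[C:8](C)=O`, has a chain of three atoms at its heart: C5, N7 and C4. C5 is a methylene end with a formal negative charge, N7 bears a methyl group and a formal positive charge, and C4 is joined to N7 by a double bond and carries the acetyl group through its carbonyl carbon C8. The second molecule, `[CH:9]#[C:6]c1ccncc1`, brings the two alkyne carbons. C6 carries the pyridine ring and C9 carries a hydrogen, and the carbon-carbon bond C9-C6 is drawn triple.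

Now read the right side. The product, `C[C:8](=O)[C@H:4]1[CH:9]=[C:6](c2ccncc2)[CH2:5][N:7]1C`, holds a five-membered ring with one nitrogen atom in it. Walking round that ring from N7 you pass C5, C6, C9 and C4 and come back to N7. C9-C6 is drawn double there and C4-N7 has dropped to a single bond, with the pyridine ring still on C6 and the acetyl group still on C4. The drawing fixes the two ends of the path, and the energies and distances between them are what the calculation supplies.

A word on the numbers before we walk it: the level is B3LYP-D3(BJ)/def2-SVP in the gas phase and the energies are given in electronic energy, unless something else is named; a barrier is counted from the complex of the two partners. By bond order is meant the Wiberg bond order in the IAO basis.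

Look at C4-C9 and C5-C6 in the calculation: 26% of the way along the stretch of the path in which the bonds change the electronic energy at B3LYP-D3(BJ)/def2-SVP in the gas phase lies 6.0 kcal/mol above the complex of the two partners; C4-C9 measures 2.40 Å (bond order 0.20), C5-C6 measures 2.53 Å (0.15). Where does the transition state lie? The transition state comes at 34% of the stretch of the path in which the bonds change. How high does it stand? Its height comes out as a barrier in electronic energy above the complex of the two partners at B3LYP-D3(BJ)/def2-SVP in the gas phase that comes to 6.5 kcal/mol, with a barrier in electronic energy above the complex of the two partners at ωB97M-V/def2-TZVP//B3LYP-D3(BJ)/def2-SVP in the gas phase that comes to 8.2 kcal/mol right beside it. How far have the forming bonds come by that stage? The two forming bonds have made 24% of their change in bond order at the transition state, on average: by that measure (under 40% early, over 60% late) it is early; where it lies on the way, in per cent of the stretch, is another measure. Its shape is s-cis: the non-reacting carbonyl group on C4 has its oxygen on the same side of its bond to C4 as the double bond C4-N7. The path runs in one stage.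

Look once more at C4-C9 and C5-C6: 99% of the way along the stretch of the path in which the bonds change the electronic energy at B3LYP-D3(BJ)/def2-SVP in the gas phase lies 43.0 kcal/mol below the complex of the two partners; C4-C9 measures 1.58 Å (bond order 0.95), C5-C6 measures 1.55 Å (0.95). From the point at 99% of that stretch the energy has 20.4 kcal/mol yet to fall to the minimum at the product end of the path. The calculation gives a reaction energy of -63.4 kcal/mol in electronic energy between the minima at the two ends of the path at B3LYP-D3(BJ)/def2-SVP in the gas phase.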